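Take the drawn step `Clc1ccc(/[CH:5]=[S+:9]/[O-:2])cc1.c1cc([C:4]#[CH:8])co1>>Clc1ccc([C@@H:5]2[S:9][O:2][C:4](c3ccoc3)=[CH:8]2)cc1` and look at what sits on the reacting atoms. C5 carries a chlorophenyl ring and is double-bonded to S9, which also holds O2. C8 is the alkyne end with its hydrogen, and C4 is the alkyne carbon that bears the varied group. Both members start from `[O-:2]/[S+:9]=[CH:5]/c1ccc(Cl)cc1`. The alkyne is `[CH:8]#[C:4]c1ccoc1` in the 3-furyl member and `[CH:8]#[C:4]C(F)(F)F` in the trifluoromethyl member. Each group is attached straight to C4, an atom that gains a bond. C5-C8 forms and O2-C4 forms, closing a five-membered ring of C5, S9, O2, C4 and C8. In the same step C5-S9 drops to a single bond and C8-C4 drops to a double bond.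

From the structures the forecaster reasoned that the trifluoromethyl group would pull electron density out of the triple bond and make C4 a better target for O2. The forecaster argued that the 3-furyl ring would do the opposite, and it reasoned that its conjugation with the triple bond would be partly sacrificed as C4 bends. The forecaster concluded that the trifluoromethyl member would have the lower barrier, and it guessed the size of the gap as well.

For all that comes next, energies are given in electronic energy at ωB97M-V/def2-TZVP//B3LYP-D3(BJ)/def2-SVP in the gas phase, unless something else is named, and a barrier is counted from the separated molecules. The blind forecast that the trifluoromethyl member would have the lower barrier holds: the barrier in electronic energy above the separated molecules at ωB97M-V/def2-TZVP//B3LYP-D3(BJ)/def2-SVP in the gas phase for the trifluoromethyl member, 17.0 kcal/mol, is lower than that for the 3-furyl member, 18.2 kcal/mol. On the size of the gap, the blind forecast of 3.0 kcal/mol for the gap by which the trifluoromethyl member would lie below the other, both barriers taken in electronic energy above the separated molecules at ωB97M-V/def2-TZVP//B3LYP-D3(BJ)/def2-SVP in the gas phase, came out 1.8 kcal/mol too large, which counts as a hit. Set side by side, the barrier in electronic energy above the separated molecules at ωB97M-V/def2-TZVP//B3LYP-D3(BJ)/def2-SVP in the gas phase of the 3-furyl member lies 1.2 kcal/mol above that of the trifluoromethyl member. For comparison, the barrier in electronic energy above the separated molecules at B3LYP-D3(BJ)/def2-SVP in the gas phase for the trifluoromethyl member, 8.3 kcal/mol, and that for the 3-furyl member, 8.7 kcal/mol, are about the same.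

The structures at the transition states come next. Bond orders are Wiberg bond orders in the IAO basis, at B3LYP-D3(BJ)/def2-SVP. The varied group stands on C4. The bond to ask about next is O2-C4, the one that closes onto that carbon. The share of its change in bond order that O2-C4 has made at the transition state of the 3-furyl member, 21%, is smaller than that at the transition state of the trifluoromethyl member, 27%. The partner bond at the other alkyne carbon is C5-C8. The share of its change in bond order that C5-C8 has made at the transition state of the trifluoromethyl member, 31%, is smaller than that at the transition state of the 3-furyl member, 41%. Within the 3-furyl member the two forming bonds can be set against each other. C5-C8 is further along than O2-C4 at the transition state of the 3-furyl member. Then both forming bonds at once. The mean share of their change in bond order that the two forming bonds have made at the transition state of the trifluoromethyl member, 29%, and that at the transition state of the 3-furyl member, 31%, are about the same. On how evenly the two bonds change, the synchronicity at the transition state of the trifluoromethyl member, 0.94, is larger than that at the transition state of the 3-furyl member, 0.68. The next question is where the transition state stands on the way to the ring. The transition state is early in both members. The last stop is the ring product itself. The reaction energy in electronic energy between the separate, relaxed molecules of the two sides at ωB97M-V/def2-TZVP//B3LYP-D3(BJ)/def2-SVP in the gas phase for the trifluoromethyl member, -56.2 kcal/mol, is lower than that for the 3-furyl member, -53.8 kcal/mol.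

Does the barrier go along with the share of its change that C5-C8 has made at the transition state?

In this pair the lower barrier in electronic energy above the separated molecules at ωB97M-V/def2-TZVP//B3LYP-D3(BJ)/def2-SVP in the gas phase goes with the smaller share of its change in bond order that C5-C8 has made at the transition state.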